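Two bonds have to break in `CCO[C@@:6]1(C)[O:2][O:7][O:3][CH2:5]1>>[O:3]=[CH2:5].CCO/[C:6](C)=[O+:2]/[O-:7]`: C6-C5 and O7-O3. The step drawn here, read from left to right, is a cycloreversion of a primary ozonide to a carbonyl oxide and a carbonyl compound. The reactant is a five-membered ring with the atoms C6, O2, O7, O3 and C5 in that order, so three oxygens sit in a row between the two carbons. C6 carries an ethoxy group and a methyl group and is a stereocentre as drawn. C5 is a methylene carbon with two hydrogens. The product side has two separate molecules. One is formaldehyde, built from C5 and O3, where O3-C5 rises to a double bond. The other holds C6, O2 and O7 in a chain: C6-O2 rises to a double bond, O2 has a formal positive charge, and the end atom O7 has a formal negative charge. No bond forms between atoms that were unbonded in the ring.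

A reaction energy is the difference between the separate, relaxed molecules of the two sides; the two levels differ in how the energy is computed, not in the structures: the geometries are those of B3LYP-D3(BJ)/def2-SVP; the energies are electronic, in the gas phase. From M06-2X/def2-TZVP to ωB97M-V/def2-TZVP this step's reaction energy goes from -5.0 kcal/mol to -4.0 kcal/mol, a shift of +1.0 kcal/mol. For this class (31 counted steps), the shift has its median at +0.8 kcal/mol; +0.4 kcal/mol to +1.1 kcal/mol holds eight of ten; this step is among those counted and lies inside that span. On a further step of the class, its reaction energy at M06-2X/def2-TZVP plus 0.8 kcal/mol stands for the one at ωB97M-V/def2-TZVP; 0.4 kcal/mol is the margin, as far as that span reaches from the median; that margin is on the change of level alone. On this step: -5.0 kcal/mol plus 0.8 kcal/mol gives -4.2 kcal/mol; the calculation at ωB97M-V/def2-TZVP has -4.0 kcal/mol; the difference, 0.2 kcal/mol, is inside the margin.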